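The forecaster could see the structures, the bonds that change, the level, the medium and what was asked; it could see no number of the calculation. The reaction as drawn is `Cc1cc(S(=O)(=O)N(C)C[C@]2(c3ccc[c:6]([Cl:2])n3)CO2)ccc1Cl.c1cc[n-:1]c1>>Cc1cc(S(=O)(=O)N(C)C[C@]2(c3ccc[c:6](-[n:1]4cccc4)n3)CO2)ccc1Cl.[Cl-:2]`. The drawing shows an attack of an anionic nucleophile on an aromatic carbon that bears a halogen. In the substrate C6 is a carbon of a six-membered aromatic ring, bonded to the ring nitrogen and to Cl2. That ring nitrogen has the epoxide-bearing ring carbon as its other neighbour. A second chlorine stands on the benzene ring beyond the sulfonamide link; it bears no label and its bond stays intact. The pyrrolide is a five-membered ring with its formal negative charge on N1. C6-N1 forms and C6-Cl2 breaks. In the product C6 is bonded to N1, and Cl2 is chloride.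

The forecaster reasoned that a single ring nitrogen would make the ring only mildly activated. It reasoned that attack at N1 would cost the pyrrolide some delocalisation of its charge, so it judged that anion a rather modest nucleophile. The forecaster reasoned that ion-dipole contacts would hold the two reactants low in energy, and that giving them up would raise the barrier. It thought chloride a much more stable anion than the pyrrolide, and it expected that gain to keep the barrier in check. The forecaster reasoned that C6 would have to pyramidalise while the chloride stayed partly attached, so it expected substantial bonding to N1. The forecaster expected C6-N1 to remain longer than the final bond. It expected C6-Cl2 to be stretched as charge flowed through the ring onto Cl2.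

The neural network potential OrbMol v2 gave energies and geometries alike. Gas-phase electronic energy is meant, and barriers count from the complex of the two partners, where nothing else is named. The calculation gives a barrier of 13.1 kcal/mol. The blind forecast of 20.5 kcal/mol for the barrier lies 7.4 kcal/mol over the calculated value. For the step as a whole there is a reaction energy of -46.1 kcal/mol, between the minima at the two ends of the path, where the products lie together as one complex. Only one starting conformer was followed.

Now the bonds. Charges and Wiberg bond orders are those of GFN2-xTB. Between the two partners, the pyrrolide has given up charge at the transition state, and the substrate has taken up charge at the transition state. For the new bond, the product has C6-N1 at 1.41 Å at the product end of the path, and the saddle point has C6-N1 at 1.97 Å at the transition state. The forecast of 1.85 Å for C6-N1 is 0.12 Å shorter than the calculated value. The same structure carries a bond order of 0.41 for C6-N1. The bond to the leaving chlorine shows a bond order of 0.89 for C6-Cl2. The reactant has C6-Cl2 at 1.75 Å at the reactant end of the path, and the saddle point has C6-Cl2 at 1.79 Å at the transition state. The forecast of 2.10 Å for C6-Cl2 is 0.31 Å longer than the calculated value. The potential learned to reproduce ωB97M-V/def2-TZVPD energies and forces. A fit to DFT on like steps lowered the energy of the saddle point by three tenths of a kcal/mol.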